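The bonds to make and break can be read straight off the drawing: `COC(=O)[c:1]1[n:11][cH:3][cH:6][n:7][n:8]1.CC(=O)[C:4](C)=[CH2:9]>>COC(=O)[C@:1]12[N:11]=[CH:3][C@H:6]([N:7]=[N:8]1)[CH2:9][C@:4]2(C)C(C)=O`. C1-C4 and C6-C9 form, no bond breaks outright, and no atom leaves. What is left is a reshuffling of bond orders, and that is where I look next.

The ring partner, `COC(=O)[c:1]1[n:11][cH:3][cH:6][n:7][n:8]1`, is a six-membered ring of three nitrogens and three carbons. Read it from C1: N11, C3, C6, N7, N8 and back to C1. C1 carries the ester group, C3 and C6 each carry a hydrogen, and N7 is bonded to N8. C1 and C6 stand opposite each other in the ring.

The other partner, `[CH2:9]=[C:4](C)C(C)=O`, has one carbon-carbon double bond, C4-C9. C9 is a plain methylene end, and C4 carries a methyl group and an acetyl group. The two new bonds reach across the ring to the two ends of that double bond: C1 takes C4, and C6 takes C9.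

C4-C9 drops to a single bond. In the ring, C1-N8, C1-N11, N7-C6 and C3-C6 each drop to a single bond, while N8-N7 rises to a double bond and N11-C3 rises to a double bond.

The product, `COC(=O)[C@@:1]12[N:11]=[CH:3][C@@H:6]([CH2:9][C@:4]1(C)C(C)=O)[N:7]=[N:8]2`, is a bicyclic cage with C1 and C6 as its bridgeheads. Three bridges of two atoms link them: N11 with C3, N8 with N7, and C4 with C9. Any two of these bridges, with C1 and C6, make a six-membered ring. C1 and C4 carry no hydrogen in the product, C6 keeps its hydrogen, and C9 keeps its two.

Energies are electronic, at B3LYP-D3(BJ)/def2-SVP; the barrier is counted from the complex of the two partners; each number in a solvent rests on single points at the gas-phase geometries and is set against the gas phase; 0.5 kcal/mol or less counts as about the same. For this addition the calculation finds a barrier of 22.0 kcal/mol in the gas phase. Acetonitrile lowers the barrier by 1.3 kcal/mol in the conductor-like model and lowers it by 1.2 kcal/mol in SMD. The ester group on C1 keeps all its own bonds through the step. Toluene lowers the barrier by 0.6 kcal/mol in the conductor-like model and leaves it unchanged to the tenth of a kcal/mol in SMD: the second counts as about the same as in the gas phase. The acetyl group on C4 also stays whole. In the conductor-like model the barrier comes out 0.7 kcal/mol lower in acetonitrile than in toluene. By charge is meant the IAO charge. The labelled atoms are the ring atoms C1, N11, C3, C6, N7 and N8 and the double-bond carbons C4 and C9, and the bonds that change at them are C1-C4 and C6-C9, which form, and C4-C9, C1-N8, C1-N11, N7-C6, C3-C6, N8-N7 and N11-C3, which change order. At the transition state the labelled atoms bear about as much charge, signs aside, as at the reactant end of the path. Of every 100 steps computed alike whose labelled atoms bear about as much charge, signs aside, at the transition state, acetonitrile in the conductor-like model lowers the barrier in 47, leaves it about the same in 35 and raises it in 18: this step is one of the 47 with the lower barrier; in SMD acetonitrile lowers this step's barrier.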